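`[H]/N=[CH:10]/[NH:7][C:6](N)=[C:11](C)C>>[H]/N=[CH:10]/[C:11](C)(C)/[C:6](N)=[N:7]/[H]` is the first reaction, and its labels mark four atoms of an open chain. C10 is a carbon with one hydrogen, doubly bonded to an imine nitrogen that bears a hydrogen of its own and singly bonded to N7. N7 is a secondary nitrogen: it holds one hydrogen and links C10 to C6. C6 is an alkene carbon that carries an amino group beside N7, which gives it two nitrogen neighbours. C11 is the other alkene carbon, and it bears two methyl groups.

`C1[C@@H]2[CH2:8][C@@H:2]2[O:5]1>>C1[C@H]([CH3:8])[C-:2]=[O+:5]1` is the second reaction, and its labels mark three atoms of a small bicyclic molecule. C2 is a ring-fusion carbon: it carries H2, O5 and C8, and its fourth bond runs to an unlabelled methine carbon, the other ring-fusion atom. H2 is the one hydrogen on C2. O5 is an ether oxygen between C2 and an unlabelled methylene carbon. C8 is a methylene carbon that bridges C2 and the methine carbon.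

The molecule of the second reaction holds two rings. The three-membered ring is all carbon: C2, C8 and the methine carbon. The four-membered ring runs through C2, O5, the methylene carbon and the methine carbon, and the two rings share both ring-fusion carbons. The first reaction's reactant has no ring at all, and its product has none either.

Now the changes in the first reaction. N7-C10 breaks and C11-C10 forms, and the unit of C10 with its imine nitrogen passes from a nitrogen to a carbon. N7-C6 rises to a double bond, and C6-C11 drops to a single bond. One bond forms and one breaks. At the saddle point the reacting atoms C10, N7, C6 and C11 form a ring of four atoms.

The product of the first reaction is new in two places. C11 now holds four carbon neighbours: C10, C6 and the two methyl groups. C6 is now the centre of an amidine, with its amino group and a double bond to N7, and N7 keeps its hydrogen. C10 keeps its hydrogen and its imine double bond, now with a carbon neighbour in place of a nitrogen. The alkene of the reactant is gone.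

In the second reaction the changes meet at C2. C2-H2 breaks, C8-C2 breaks, and C8-H2 forms: H2 passes from C2 to C8, and the three-membered ring opens. O5-C2 rises to a double bond. One bond forms and two break. At the saddle point three of the four named atoms, C2, H2 and C8, form a ring, and O5-C2 lies outside it.

The product of the second reaction keeps the four-membered ring, with C2, O5, the methylene carbon and the methine carbon all still in it. C8 has become a methyl group on the methine carbon. C2 now bears no hydrogen and carries a formal negative charge, O5 carries a formal positive charge, and a double bond joins the two. The reactant holds no formal charge; the charge pair is new.

Read side by side, the two drawings share a few features. Each reaction has one bond that forms. Each ends with a double bond from carbon to a heteroatom that was singly bonded there at the start. Each reactant is uncharged. The differences on the drawings are many. The first reaction has five carbons and three nitrogens, the second four carbons and one oxygen. The first moves a carbon unit from one atom to another along an open chain; the second moves a hydrogen, opens a ring and ends with formal charges.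

As a pair, one or more of the bonds that form or break in the second reaction end at a hydrogen atom, in the first reaction none does; both start from one molecule and end as one; the two are paired because their electronic barriers lie within 5.0 kcal/mol, their heavy atoms within three, they share no molecule and are not of one class.

The hydrogens can be counted off the drawings. The first reaction's reactant carries eleven: four on nitrogen, one on C10 and six in the two methyl groups. Each of them stays on its atom through to the product. The second reaction's reactant carries six, all on carbon: two on the methylene carbon, one on the methine carbon, two on C8, and H2 on C2.

The level is ωB97M-V/def2-TZVP on geometries from B3LYP-D3(BJ)/def2-SVP in the gas phase throughout; each barrier is counted from the minimum at the reactant end of the path. Zero-point and thermal terms come from a frequency calculation at B3LYP-D3(BJ)/def2-SVP, at 298.15 K.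

The barrier of the first reaction, kind by kind, in kcal/mol: 51.2 (electronic energy), 49.0 (with zero-point energy), 48.7 (enthalpy), 49.6 (free energy, harmonic, 1 atm), 49.4 (free energy, low modes after Grimme, 1 M).

From electronic energy to free energy, the second reaction's barrier in kcal/mol reads 54.7 (electronic energy), 51.2 (zero-point energy added), 51.2 (enthalpy), 51.1 (free energy, harmonic, 1 atm), 51.1 (free energy, low modes after Grimme, 1 M).

Moving the standard state from 1 atm to 1 M leaves both free-energy barriers as they are: in each reaction one species goes in and one saddle point comes out. The low modes' treatment after Grimme moves the first reaction's barrier by about -0.1 and the second's by about 0.0 kcal/mol in the last step, apart from the standard state.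

In electronic energy the second reaction's barrier is the higher by 3.5 kcal/mol, in free energy (low modes after Grimme, 1 M) by 1.7 kcal/mol: the gap has shrunk by 1.8 kcal/mol. Step by step, the first reaction's barrier less the second's changes by +1.3 with zero-point energy, by -0.3 on the way to enthalpy, by +1.0 on the way to free energy and by -0.2 kcal/mol in the last step: together +1.8 kcal/mol, from -3.5 kcal/mol in electronic energy to -1.7 kcal/mol in free energy (low modes after Grimme, 1 M); a plus raises the first reaction's barrier against the second's. No other step moves the gap as far as zero-point energy does; that step leads in 74 of every 100 pairs of this kind (a hydrogen at the changing bonds in one reaction alone; both from one molecule to one) drawn as this one is, computed alike, in which one step leads at all. Zero-point energy shifts the second reaction's barrier by -3.5 and the first reaction's by -2.2 kcal/mol; 1.3 kcal/mol lies between the two steps, and the lower one is the second reaction's.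

C2-H2 is the bond from the ring-fusion carbon to its single hydrogen, at the atom of the second reaction's reactant that also carries O5 and C8. The first reaction has eleven modes above 2,500 cm-1 in the reactant and eleven at the saddle point; the second has six and five; in both the first count equals the number of bonds to hydrogen atoms; the second reaction has one such mode fewer at its saddle point and one bond to hydrogen that breaks, C2-H2; the first reaction has none fewer and none that breaks.

Each drawing divides into its bonds to hydrogen and everything else: the modes above 2,500 cm-1 move the first reaction's barrier by -0.4 and the second's by -4.5 kcal/mol: the second reaction's part is the lower by 4.1 kcal/mol; all other modes together move the first's by -1.8 and the second's by +1.0 kcal/mol.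

Of the two drawings, the second reaction's is the one in which H2 moves between carbon atoms, from C2 to C8. In this pair, as in 79 of 100 of its kind, the lower zero-point step is that of the reaction with a hydrogen among the atoms whose bonds form or break; here every pair of the kind is counted, whichever step leads, and only the two zero-point steps are compared. Stretches of bonds to hydrogen make up the modes above 2,500 cm-1; the second reaction's saddle point has one such stretch fewer than the reactant, that of the bond to hydrogen that breaks, and that stretch's zero-point energy comes off the barrier; all other modes together take back 2.8 kcal/mol of the 4.1 kcal/mol that the modes above 2,500 cm-1 put between the two zero-point steps.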